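Notes to self on what "the barrier" means for one saddle point. Bonds to track in `C[C:1]1=[C:6](C(F)(F)F)[CH2:7]C[CH2:8]1>>C[C:1]1=[CH:8]C[CH:7]=[C:6]1C(F)(F)F.[H][H]`: H7-C7 and C8-H8 break, H7-H8 forms. The step drawn here, read from left to right, is a loss of dihydrogen from a five-membered ring (a 1,4-elimination across the ring).

Read the ring as drawn. C1 carries the methyl group, C6 carries the trifluoromethyl group, and these two atoms share the double bond of the reactant. H7 sits on C7, next to C6. H8 sits on C8, next to C1. C7 and C8 are both joined to the ring methylene, which is drawn alike on both sides. The two departing hydrogens start on the carbons flanking the double bond, and they leave as one molecule of dihydrogen. In the ring, C1-C8 rises to a double bond, C7-C6 rises to a double bond, and C6-C1 drops to a single bond.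

Only one molecule stands on the left, which leaves no complex of two partners to consider. Still open: how high is the saddle point, and from which minimum is that height counted? Does the figure move when the energy is taken on the same geometries at other levels? Does a continuum medium move it?

Before any figure, the convention for these notes: the level is ωB97M-V/def2-TZVP//B3LYP-D3(BJ)/def2-SVP in the gas phase, the energies are given in electronic energy and a barrier is counted from the reactant at its lowest located minimum, unless something else is named. The calculation places the saddle point at a barrier that comes to 64.9 kcal/mol in electronic energy above the reactant at its lowest located minimum at ωB97M-V/def2-TZVP//B3LYP-D3(BJ)/def2-SVP in the gas phase.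

Now the start of the count. The path has a minimum of its own at the reactant end, and that makes a second starting point. Counted from there, the computed figure is a barrier that comes to 64.9 kcal/mol in electronic energy above the minimum at the reactant end of the path at ωB97M-V/def2-TZVP//B3LYP-D3(BJ)/def2-SVP in the gas phase.

Next, hold the geometries still and swap the level of the energy. With the saddle point and the minima on both sides kept as optimised at B3LYP-D3(BJ)/def2-SVP, the barrier in electronic energy above the reactant at its lowest located minimum in the gas phase comes to 61.4 kcal/mol at B3LYP-D3(BJ)/def2-SVP, 64.2 kcal/mol at B3LYP-D3(BJ)/6-31G(d), 61.8 kcal/mol at B3LYP-D3(BJ)/def2-TZVP, 67.0 kcal/mol at ωB97X-D/6-311+G(d,p) and 64.9 kcal/mol at ωB97M-V/def2-TZVP. I want the shifts one at a time, each against the level of the geometries. To begin, going from B3LYP-D3(BJ)/def2-SVP to B3LYP-D3(BJ)/6-31G(d)//B3LYP-D3(BJ)/def2-SVP, in electronic energy in the gas phase, raises the barrier, counted from the reactant at its lowest located minimum, by 2.8 kcal/mol. Next, going from B3LYP-D3(BJ)/def2-SVP to B3LYP-D3(BJ)/def2-TZVP//B3LYP-D3(BJ)/def2-SVP, in electronic energy in the gas phase, moves the barrier, counted from the reactant at its lowest located minimum, by 0.4 kcal/mol: the two values count as about the same. Then, going from B3LYP-D3(BJ)/def2-SVP to ωB97X-D/6-311+G(d,p)//B3LYP-D3(BJ)/def2-SVP, in electronic energy in the gas phase, raises the barrier, counted from the reactant at its lowest located minimum, by 5.6 kcal/mol.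

Last come the continuum media, four settings in all. At B3LYP-D3(BJ)/def2-SVP, in electronic energy, a conductor-like polarizable continuum model of acetonitrile in place of the gas phase moves the barrier, counted from the reactant at its lowest located minimum, by 0.3 kcal/mol: the two values count as about the same. With the second model of that solvent, at B3LYP-D3(BJ)/def2-SVP, in electronic energy, the SMD (solvation model based on density) continuum model of acetonitrile in place of the gas phase moves the barrier, counted from the reactant at its lowest located minimum, by 0.1 kcal/mol: the two values count as about the same. For the other solvent, at B3LYP-D3(BJ)/def2-SVP, in electronic energy, a conductor-like polarizable continuum model of toluene in place of the gas phase moves the barrier, counted from the reactant at its lowest located minimum, by 0.2 kcal/mol: the two values count as about the same. And with its second model, at B3LYP-D3(BJ)/def2-SVP, in electronic energy, the SMD (solvation model based on density) continuum model of toluene in place of the gas phase moves the barrier, counted from the reactant at its lowest located minimum, by 0.2 kcal/mol: the two values count as about the same.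

Where does the step lead? The calculation gives a reaction energy that comes to 31.1 kcal/mol in electronic energy between the minima at the two ends of the path at B3LYP-D3(BJ)/def2-SVP in the gas phase. The path ends with a reaction energy that comes to 31.1 kcal/mol in electronic energy between the minima at the two ends of the path at ωB97M-V/def2-TZVP//B3LYP-D3(BJ)/def2-SVP in the gas phase.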